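`C/[CH:6]=[CH:8]/CCC/[CH:5]=[CH:3]/[C:4](C(F)(F)F)=[CH2:7]`

Take the groups first: a trifluoromethyl group sits on C4, a methyl group sits on C6, and a chain of three methylene groups ties C5 to C8, all in the step `C/[CH:6]=[CH:8]/CCC/[CH:5]=[CH:3]/[C:4](C(F)(F)F)=[CH2:7]>>C[C@@H:6]1[CH2:7][C:4](C(F)(F)F)=[CH:3][C@@H:5]2CCC[C@H:8]21`. C4 is double-bonded to the methylene end C7 and singly bonded to C3, and C3 is double-bonded to C5, so the four carbons C7, C4, C3 and C5 make up a diene. C6 is double-bonded to C8. Two bonds form, C7-C6 and C5-C8. C4-C3 rises to a double bond. C7-C4, C3-C5 and C6-C8 each drop to a single bond. The drawn product has a six-membered ring fused to a five-membered ring. On this path the ring fusion at the saddle point is trans.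

The step drawn here, read from left to right, is an intramolecular Diels-Alder reaction.

The forecaster reasoned that the tether would hold C5 and C8 close, so C5-C8 should change before C7-C6. The methyl group on C6 was thought to keep C7-C6 lagging. Both bonds would still form in one stage with no intermediate. The forecaster pictured the trifluoromethyl group pulling electron density from the diene. The forecaster judged that neither reacting part would strongly activate the other, and it expected a barrier like that of an unactivated intramolecular cycloaddition. The forecaster assumed that the diene would have to take up the cisoid geometry, and it expected the tether to add some cost. The transition state would sit roughly midway between reactant and product.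

For the energies, barriers are counted from the minimum at the reactant end of the path; unless something else is named they are given in electronic energy, in the gas phase, at B3LYP-D3(BJ)/def2-SVP. For the bonds, bond orders are Wiberg bond orders in the IAO basis.

Now to the atoms that must meet, C7 with C6 and C5 with C8: 3% into the stretch of the path in which the bonds change, the electronic energy at B3LYP-D3(BJ)/def2-SVP in the gas phase stands at 11.3 kcal/mol above the minimum at the reactant end of the path; C7-C6 is 2.72 Å long (bond order 0.06), C5-C8 is 2.61 Å long (0.06).

Where does the transition state lie? The transition state lies at 45% of the stretch of the path in which the bonds change. The blind forecast that the transition state would be central does not hold: judged by how far the bond changes have come, the transition state is early.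

The saddle point carries a barrier in electronic energy above the minimum at the reactant end of the path at B3LYP-D3(BJ)/def2-SVP in the gas phase that comes to 20.7 kcal/mol. Beside it stands a barrier in electronic energy above the minimum at the reactant end of the path at ωB97M-V/def2-TZVP//B3LYP-D3(BJ)/def2-SVP in the gas phase that comes to 25.2 kcal/mol. Now the height of that climb: the blind forecast of 29.0 kcal/mol for the barrier in electronic energy above the minimum at the reactant end of the path at B3LYP-D3(BJ)/def2-SVP in the gas phase lies 8.3 kcal/mol over the calculated value.

At the transition state, C7-C6 and C5-C8 are about equally far along. For the two new bonds, C7-C6 is half changed at 53% of the stretch of the path in which the bonds change, and C5-C8 is half changed at 56% of that stretch. As for the sequence, the blind forecast that C5-C8 would change before C7-C6 along the path stays open: the calculation does not settle it. The forecast that the path would run in one stage holds: along the path the bonds change in one stage.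

Back to C7-C6 and C5-C8: 74% into the stretch of the path in which the bonds change, the electronic energy at B3LYP-D3(BJ)/def2-SVP in the gas phase stands at 6.7 kcal/mol above the minimum at the reactant end of the path; C7-C6 is 1.92 Å long (bond order 0.78), C5-C8 is 1.95 Å long (0.73).

At 74% of that stretch the path is not yet at its end: the energy there lies 38.7 kcal/mol above the minimum at the product end of the path. The calculation gives a -32.0 kcal/mol reaction energy in electronic energy between the minima at the two ends of the path at B3LYP-D3(BJ)/def2-SVP in the gas phase.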